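Start with the frontier orbitals: partner A is `COC(=O)[CH:7]=[N+:4]=[N-:3]`, which bears N3, N4 and C7, and partner B is `COC[C:6](C)=[S:5]`, which bears S5 and C6. Partner A has the HOMO of partner A at -6.8 eV at B3LYP-D3(BJ)/def2-SVP and the LUMO of partner A at -2.0 eV at B3LYP-D3(BJ)/def2-SVP. Partner B has the HOMO of partner B at -5.9 eV at B3LYP-D3(BJ)/def2-SVP and the LUMO of partner B at -2.1 eV at B3LYP-D3(BJ)/def2-SVP.

Which filled orbital lies nearest to the empty orbital of the other molecule? Here, the gap from the HOMO of partner A to the LUMO of partner B at B3LYP-D3(BJ)/def2-SVP, 4.7 eV, is larger than the gap from the HOMO of partner B to the LUMO of partner A at B3LYP-D3(BJ)/def2-SVP, 3.9 eV.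

What do these orbitals have to bring about? Drawn out, the step is `COC(=O)[CH:7]=[N+:4]=[N-:3].COC[C:6](C)=[S:5]>>COC[C@@:6]1(C)[N:3]=[N:4][C@@H:7](C(=O)OC)[S:5]1`.

The step drawn here, read from left to right, is a 1,3-dipolar cycloaddition of a diazo compound to a thiocarbonyl group.

On the left, C7 carries the ester group and one hydrogen and is bonded to N4, which is bonded to the terminal N3. C6 carries a methyl group and a methoxymethyl group and is doubly bonded to S5. Two bonds form, C7-S5 and N3-C6, and they close a ring of five atoms: C6, N3, N4, C7 and S5. C7-N4 drops to a single bond, and so does S5-C6. Does one new bond run ahead of the other, or do the two keep pace?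

The saddle point, with a single imaginary frequency of 354i cm-1, has lengths of 2.45 Å for C7-S5 and 2.16 Å for N3-C6 at the transition state. The ring in the product has C7-S5 at 1.83 Å at the product end of the path and N3-C6 at 1.47 Å.

How far has each bond come at the saddle point? Bond orders are Wiberg bond orders in the IAO basis and charges are IAO charges, at B3LYP-D3(BJ)/def2-SVP. In the optimised structure, the bond order of C7-S5 at the transition state, 0.33, and that of N3-C6, 0.34, are about the same. Measured against the whole change, the two forming bonds have made 34% of their change in bond order on average at the transition state. Along the reaction coordinate, along the path C7-S5 and N3-C6 change together, and the path runs in one stage. As for its place on the path, the transition state is early.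

What about the bonds of the two starting molecules? The saddle point holds C7-N4 with a bond order of 1.29 at the transition state, S5-C6 with a bond order of 1.48 and N4-N3 with a bond order of 2.28.

What does it cost to bend each molecule into this shape? For the energies, barriers are counted from the complex of the two partners; unless something else is named they are given in free energy (harmonic, 1 atm), in the gas phase, at ωB97M-V/def2-TZVP//B3LYP-D3(BJ)/def2-SVP. In the calculation, the electronic distortion energy of partner B at B3LYP-D3(BJ)/def2-SVP in the gas phase, 6.5 kcal/mol, is smaller than that of partner A, 17.8 kcal/mol. Set against this cost stands an electronic interaction energy of -19.4 kcal/mol between the two distorted partners at the transition state at B3LYP-D3(BJ)/def2-SVP in the gas phase.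

How high is the climb? The calculation gives an 18.7 kcal/mol barrier in free energy (harmonic, 1 atm) above the complex of the two partners at ωB97M-V/def2-TZVP//B3LYP-D3(BJ)/def2-SVP in the gas phase.

Where does the step end? The ring closes with a reaction energy of -15.2 kcal/mol in free energy (harmonic, 1 atm) between the minima at the two ends of the path at ωB97M-V/def2-TZVP//B3LYP-D3(BJ)/def2-SVP in the gas phase.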